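The place to begin is the ring of atoms in which the bonds change, and the drawn step holds it: `Cl[C:4]1=[CH:6]C[CH:9]=[CH:7]1.CCC(=O)/[CH:1]=[CH:5]\C>>CCC(=O)[C@@H:1]1[C@@H:9]2C[C@@H:6]([C:4](Cl)=[CH:7]2)[C@@H:5]1C`. The step drawn here, read from left to right, is a Diels-Alder reaction.

The left-hand molecule is a ring of five carbons with one chlorine. In that ring, C4 carries the chlorine, the double bonds are C4-C6 and C7-C9, and C4 is joined directly to C7. The right-hand molecule has the double bond C5-C1, with the propanoyl group on C1 and a methyl group on C5. Two new bonds form, C6-C5 and C9-C1. C5-C1, C6-C4 and C7-C9 each drop to a single bond, and C4-C7 rises to a double bond. At the transition state, C1, C5, C6, C4, C7 and C9 make up a ring of six atoms, and the shape is exo, with the carbonyl of the propanoyl group s-cis to the C5-C1 double bond.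

What, then, is the barrier of this saddle point? Above which zero is it counted, in which kind of energy, at which level, in which medium? Each of these has to be named before a number means anything.

The level is ωB97M-V/def2-TZVP//B3LYP-D3(BJ)/def2-SVP in the gas phase, the energies are given in electronic energy and a barrier is counted from the separated molecules, unless something else is named. The calculation places the saddle point at a barrier of 13.8 kcal/mol above the separated molecules, in electronic energy at ωB97M-V/def2-TZVP//B3LYP-D3(BJ)/def2-SVP in the gas phase.

What does zero-point energy make of that number? With it, the step has a barrier of 15.9 kcal/mol above the separated molecules, in electronic energy with zero-point energy at ωB97M-V/def2-TZVP//B3LYP-D3(BJ)/def2-SVP in the gas phase. And the enthalpy? Here the step has a barrier of 15.2 kcal/mol above the separated molecules, in enthalpy at ωB97M-V/def2-TZVP//B3LYP-D3(BJ)/def2-SVP in the gas phase. What stands once free energy is the measure? The harmonic treatment yields a barrier of 29.5 kcal/mol above the separated molecules, in free energy (harmonic, 1 atm) at ωB97M-V/def2-TZVP//B3LYP-D3(BJ)/def2-SVP in the gas phase. What changes when the low modes are treated after Grimme? That treatment brings a barrier of 29.9 kcal/mol above the separated molecules, in free energy (low modes after Grimme, 1 atm) at ωB97M-V/def2-TZVP//B3LYP-D3(BJ)/def2-SVP in the gas phase.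

One choice is still open. The standard state of a free energy for dissolved molecules is the fixed molar concentration of each species to which the value refers. On that footing, the harmonic treatment comes to a barrier of 27.6 kcal/mol above the separated molecules, in free energy (harmonic, 1 M) at ωB97M-V/def2-TZVP//B3LYP-D3(BJ)/def2-SVP in the gas phase, and the low-mode treatment comes to a barrier of 28.1 kcal/mol above the separated molecules, in free energy (low modes after Grimme, 1 M) at ωB97M-V/def2-TZVP//B3LYP-D3(BJ)/def2-SVP in the gas phase.

Are these numbers tied to one functional? What do other levels give for the same structures? Keeping the structures of the saddle point and of the minima on both sides as B3LYP-D3(BJ)/def2-SVP gave them, the barrier in electronic energy above the separated molecules in the gas phase is 8.1 kcal/mol at B3LYP-D3(BJ)/def2-SVP, 11.2 kcal/mol at M06-2X/6-311+G(d,p), 15.5 kcal/mol at ωB97X-D/def2-TZVP and 13.8 kcal/mol at ωB97M-V/def2-TZVP. Stated as a shift, going from B3LYP-D3(BJ)/def2-SVP to M06-2X/6-311+G(d,p)//B3LYP-D3(BJ)/def2-SVP, in electronic energy in the gas phase, raises the barrier, counted from the separated molecules, by 3.1 kcal/mol. Likewise, going from B3LYP-D3(BJ)/def2-SVP to ωB97X-D/def2-TZVP//B3LYP-D3(BJ)/def2-SVP, in electronic energy in the gas phase, raises the barrier, counted from the separated molecules, by 7.4 kcal/mol.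

Does a surrounding continuum move the barrier? At B3LYP-D3(BJ)/def2-SVP, in electronic energy, a conductor-like polarizable continuum model of toluene in place of the gas phase moves the barrier, counted from the separated molecules, by 0.6 kcal/mol: the two values count as about the same. Next, at B3LYP-D3(BJ)/def2-SVP, in electronic energy, the SMD (solvation model based on density) continuum model of toluene in place of the gas phase raises the barrier, counted from the separated molecules, by 2.0 kcal/mol. For a second solvent, at B3LYP-D3(BJ)/def2-SVP, in electronic energy, a conductor-like polarizable continuum model of acetonitrile in place of the gas phase raises the barrier, counted from the separated molecules, by 1.2 kcal/mol. Then, at B3LYP-D3(BJ)/def2-SVP, in electronic energy, the SMD (solvation model based on density) continuum model of acetonitrile in place of the gas phase raises the barrier, counted from the separated molecules, by 2.2 kcal/mol.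

Where does the step lead? The step shows a -16.5 kcal/mol reaction energy between the minima at the two ends of the path, in electronic energy at B3LYP-D3(BJ)/def2-SVP in the gas phase. The calculation finds a -22.6 kcal/mol reaction energy between the minima at the two ends of the path, in electronic energy at ωB97M-V/def2-TZVP//B3LYP-D3(BJ)/def2-SVP in the gas phase.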